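The step is drawn as `C[c:5]1[cH:2][c:9](O)[nH][cH:3]1>>C[C:5]1=[CH:2][C@@:9]2(O)N[C@@H:3]12`. This step is classed by the bonds that change in it: a carbon-carbon bond forms, an aromatic carbon-carbon bond becomes a double bond, two aromatic carbon-carbon bonds become single bonds and two aromatic carbon-nitrogen bonds become single bonds; the other members are steps that start from one molecule, taken from two public data sets and computed anew, that share this pattern. Of a structure only the changing bonds, and which of them have an atom in common, decide on membership; 9 non-hydrogen atoms is the largest member's size. The reactant `C[c:5]1[cH:3][nH][c:9](O)[cH:2]1` is a pyrrole with a hydrogen on its ring nitrogen. A hydroxy group sits on C9, one of the two ring carbons joined to that nitrogen, and C3, the other one, bears a hydrogen. C2 stands between C9 and C5; it bears a hydrogen, and C5 bears a methyl group. C3 is bonded to C5, which closes the five-membered ring. C9 and C3 have the nitrogen as a common neighbour and share no bond in the reactant. In the step, C9-C3 forms between these two carbons. C9-C2 drops to a single bond, C5-C3 drops to a single bond, and C5-C2 rises to a double bond. The product `C[C:5]1=[CH:2][C@@:9]2(O)N[C@@H:3]12` is bicyclic: the new C9-C3 bond is shared by a three-membered ring that holds the nitrogen and a four-membered carbon ring that holds the C5-C2 double bond. C9 is now a saturated carbon bearing the hydroxy group, C3 is a saturated carbon bearing one hydrogen, and the double bond carries the methyl group at C5 and a hydrogen at C2. The two barriers are taken from the minimum at the reactant end of the path; one level serves throughout, B3LYP-D3(BJ)/def2-SVP in the gas phase, for geometries and harmonic frequencies too; in this class one molecule passes through the saddle point. Vibrations keep half a quantum each even at absolute zero: the zero-point energy; its change on the way to the saddle point goes into the barrier. The electronic barrier of this step, 96.5 kcal/mol, becomes 93.6 kcal/mol with zero-point energy: the correction amounts to -2.9 kcal/mol. 58 steps of the class are counted: their median correction is -2.4 kcal/mol, and four of five run from -2.9 kcal/mol to -1.6 kcal/mol; this step's correction lies at the lower end of that range. On a further step of the class take 2.4 kcal/mol off the electronic barrier and keep a margin of 0.8 kcal/mol: that held in at least four of five counted steps. On this step the rule predicts 94.1 kcal/mol, the calculation finds 93.6 kcal/mol, 0.5 kcal/mol away, inside the margin.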